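Two bonds have to be made in `C[C:10](=[O:6])[C:9](C1CCC1)=[C:7]=[O:8].C[C:4]#[C:1]C>>C[c:10]1[o:6][c:4](C)[c:1](C)[c:7](=[O:8])[c:9]1C1CCC1`: O6-C4 and C7-C1. No bond is drawn as breaking outright, and every other change is one of bond order. O6-C10 drops to a single bond, C9-C7 drops to a single bond, and C10-C9 rises to a double bond. The triple bond C4-C1 becomes a double bond of the new ring. The cyclobutyl group stays on C9 and a methyl group stays on C10. The product `Cc1oc(C)c(C2CCC2)c(=O)c1C` carries a six-membered ring.

As drawn, from left to right, this step is a [4+2] cycloaddition of an alpha-oxoketene with an alkyne to a 4H-pyran-4-one.

How high is the saddle point on the way to this ring? And how many different numbers can honestly be quoted for that one saddle point, once the kind of energy, the level of theory and the medium are allowed to vary?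

What follows is electronic energy at ωB97M-V/def2-TZVP on geometries from B3LYP-D3(BJ)/def2-SVP in the gas phase wherever nothing else is named, with each barrier counted from the complex of the two partners. The calculation places this saddle point at a barrier in electronic energy above the complex of the two partners at ωB97M-V/def2-TZVP//B3LYP-D3(BJ)/def2-SVP in the gas phase that comes to 27.5 kcal/mol. That figure is the starting point for the kinds of energy. With the vibrational zero point included, the step shows a barrier in electronic energy with zero-point energy above the complex of the two partners at ωB97M-V/def2-TZVP//B3LYP-D3(BJ)/def2-SVP in the gas phase that comes to 27.6 kcal/mol. The enthalpy counterpart is a barrier in enthalpy above the complex of the two partners at ωB97M-V/def2-TZVP//B3LYP-D3(BJ)/def2-SVP in the gas phase that comes to 26.4 kcal/mol. Passing on to free energy, the same saddle point carries a barrier in free energy (harmonic, 1 atm) above the complex of the two partners at ωB97M-V/def2-TZVP//B3LYP-D3(BJ)/def2-SVP in the gas phase that comes to 30.1 kcal/mol. The treatment of the low modes enters next, with a barrier in free energy (low modes after Grimme, 1 atm) above the complex of the two partners at ωB97M-V/def2-TZVP//B3LYP-D3(BJ)/def2-SVP in the gas phase that comes to 29.3 kcal/mol.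

One choice remains within free energy. For a dissolved species, the standard state of a free energy is the reference concentration at which that species is taken to stand. Under the alternative reference, the step has a barrier in free energy (harmonic, 1 M) above the complex of the two partners at ωB97M-V/def2-TZVP//B3LYP-D3(BJ)/def2-SVP in the gas phase that comes to 30.1 kcal/mol. The low-mode treatment under that reference gives a barrier in free energy (low modes after Grimme, 1 M) above the complex of the two partners at ωB97M-V/def2-TZVP//B3LYP-D3(BJ)/def2-SVP in the gas phase that comes to 29.3 kcal/mol.

What do other levels of theory give for the same structures? With the saddle point and the minima on both sides kept as optimised at B3LYP-D3(BJ)/def2-SVP, the barrier in electronic energy above the complex of the two partners in the gas phase comes to 21.7 kcal/mol at B3LYP-D3(BJ)/def2-SVP, 27.7 kcal/mol at M06-2X/6-311+G(d,p), 21.8 kcal/mol at PBE0-D3(BJ)/def2-TZVP, 26.4 kcal/mol at ωB97X-D/def2-SVP and 27.5 kcal/mol at ωB97M-V/def2-TZVP. Each of these values can also be stated as a shift against the level of the geometries. In electronic energy in the gas phase, the change from B3LYP-D3(BJ)/def2-SVP to M06-2X/6-311+G(d,p)//B3LYP-D3(BJ)/def2-SVP raises the barrier, counted from the complex of the two partners, by 5.9 kcal/mol. Likewise, in electronic energy in the gas phase, the change from B3LYP-D3(BJ)/def2-SVP to ωB97X-D/def2-SVP//B3LYP-D3(BJ)/def2-SVP raises the barrier, counted from the complex of the two partners, by 4.7 kcal/mol. The remaining comparison is this: in electronic energy in the gas phase, the change from B3LYP-D3(BJ)/def2-SVP to PBE0-D3(BJ)/def2-TZVP//B3LYP-D3(BJ)/def2-SVP moves the barrier, counted from the complex of the two partners, by 0.1 kcal/mol, which counts as about the same.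

Continuum media come last. For the first of them, going from the gas phase to a conductor-like polarizable continuum model of acetonitrile at B3LYP-D3(BJ)/def2-SVP, in electronic energy, moves the barrier, counted from the complex of the two partners, by 0.8 kcal/mol, which counts as about the same. Two further models complete the series. Of these, going from the gas phase to a conductor-like polarizable continuum model of toluene at B3LYP-D3(BJ)/def2-SVP, in electronic energy, moves the barrier, counted from the complex of the two partners, by 0.4 kcal/mol, which counts as about the same. In the other, going from the gas phase to the SMD (solvation model based on density) continuum model of toluene at B3LYP-D3(BJ)/def2-SVP, in electronic energy, moves the barrier, counted from the complex of the two partners, by 0.2 kcal/mol, which counts as about the same.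

Beyond the saddle point lies the ring. The path ends with a -51.7 kcal/mol reaction energy in electronic energy between the minima at the two ends of the path at ωB97M-V/def2-TZVP//B3LYP-D3(BJ)/def2-SVP in the gas phase. The step also shows a -56.4 kcal/mol reaction energy in electronic energy between the minima at the two ends of the path at B3LYP-D3(BJ)/def2-SVP in the gas phase.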